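`C=[C-:6][NH+:2]=[C:5](N)N.C[CH3:9]`

Student: In this addition of ethane to `C=[C-:6][NH+:2]=[C:5](N)N`, which bonds change, and how far has each come at the saddle point?

Tutor: Look for the ring of atoms in which the bonds change. It has five members: C6, N2, C5, H9 and C9. Three of them belong to the nitrogen-bearing reactant, where C6 is bonded to N2 and N2 to C5. The other two, C9 and H9, belong to ethane. With labels the whole step is `C=[C-:6][NH+:2]=[C:5](N)N.C[CH3:9]>>C=[C:6]([NH:2][CH:5](N)N)[CH2:9]C`.

Now read the drawing atom by atom. C6 carries a formal negative charge and is also doubly bonded to a terminal methylene group. N2 carries a formal positive charge and one hydrogen. C5 is drawn with a double bond to N2 and bears two amino groups. In ethane, C9 holds H9 and a methyl group.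

In the product there is one molecule. C9-C6 forms, C5-H9 forms, and C9-H9 breaks. C5-N2 drops to a single bond, and both formal charges are gone. So ethane is split across the two ends of the three-atom unit: its ethyl part is on C6, its hydrogen on C5.

That leaves questions which the drawing does not answer. Where does H9 sit between its two carbons at the saddle point? How close is C9 to C6 there? Which of the two new bonds has come further?

For the hydrogen, the calculation gives that C5-H9 at the transition state, 1.37 Å, and C9-H9, 1.39 Å, are about the same. For the carbon-carbon contact, it gives C9-C6 measuring 2.49 Å at the transition state.

To compare the new bonds we need a common scale: by bond order is meant the Wiberg bond order in the IAO basis, by charge the IAO charge, at B3LYP-D3(BJ)/def2-SVP on the data set's geometries. On that scale, C5-H9 has made 50% of its change in bond order at the transition state, and C9-C6 has made 32% of its change in bond order. The calculation finds that at the transition state, C5-H9 is further along than C9-C6. For the bond that is given up, C9-H9 has made 49% of its change in bond order at the transition state. Does the saddle point look like the reactants or like the product? By the calculation, the transition state is central.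

What has happened to the drawn double bond at that geometry? The calculation gives a C5-N2 bond order of 1.07 at the transition state.

Only now do we ask about heights, and a convention comes with them: energies are given in electronic energy at B3LYP-D3/TZVP in the gas phase, unless something else is named, and a barrier is counted from the separate reactants, each as the data set optimised it on its own. Bond orders and charges are ours, at B3LYP-D3(BJ)/def2-SVP on the geometries of the RGD1 data set; the energies are that set's own, at B3LYP-D3/TZVP; the set assigned the saddle point to this reaction with a trained classifier, and it reports no path followed from it at a DFT level.

How high is the climb? The calculation gives a barrier in electronic energy at B3LYP-D3/TZVP in the gas phase (above the separate reactants, each as the data set optimised it on its own) that comes to 51.5 kcal/mol.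

How do the two sides compare? The calculation gives a reaction energy in electronic energy at B3LYP-D3/TZVP in the gas phase (between the molecules of the two sides, each as the data set optimised it on its own) that comes to -42.8 kcal/mol.

And the way back, in which the product gives up ethane again? For that the calculation gives a reverse barrier in electronic energy at B3LYP-D3/TZVP in the gas phase (above the product as the data set optimised it on its own) that comes to 94.3 kcal/mol.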